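Question: what does the drawn step make of its two molecules, bond by bond?

The step as drawn is `N#C/[CH:2]=[CH:1]/[CH:4]=[CH2:5].C/[CH:3]=[CH:8]/C#N>>C[C@@H:3]1[C@@H:2](C#N)[CH:1]=[CH:4][CH2:5][C@H:8]1C#N`.

The step drawn here, read from left to right, is a Diels-Alder reaction.

On the diene, an open-chain nitrile, a cyano group sits on C2, at one terminus of the conjugated chain C2, C1, C4, C5, and the opposite terminus, C5, is a methylene end. The inner carbons C1 and C4 carry hydrogen and no other group. On the dienophile, also an open-chain nitrile, C8 bears a cyano group and C3 bears a methyl group, and these two carbons share the double bond C8-C3. The diene has its double bonds at C1-C2 and C5-C4, with the single bond C4-C1 between them.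

The product side holds one molecule, a cyclohexene with two cyano groups and a methyl group on its ring of six carbons: C5, C4, C1, C2, C3, C8. Two bonds form between the reactant molecules. C5-C8 is a new bond from the methylene end to the cyano-bearing carbon of the dienophile, and C2-C3 is a new bond from the cyano-bearing terminus of the diene to the methyl-bearing carbon. C1-C2 drops to a single bond, C5-C4 drops to a single bond, C8-C3 drops to a single bond, and C4-C1 rises to a double bond. C2, C3 and C8 are stereocentres of the product, each drawn with a defined configuration.

Throughout this class two molecules become one; both reaction energies are taken between the separate, relaxed molecules of the two sides, the reactant side's energy being taken off the product side's; the geometries, the harmonic frequencies and the energies all come from one level, B3LYP-D3(BJ)/def2-SVP in the gas phase; 298.15 K, every species an ideal gas at 1 atm.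

In electronic energy the reaction energy is -37.5 kcal/mol, in free energy -18.3 kcal/mol: this step's correction comes to +19.2 kcal/mol.

Two molecules end as one, so free motion has turned into vibration: the entropy term alone comes to +15.4 kcal/mol; zero-point energy and thermal enthalpy make up the other +3.8 kcal/mol of the correction.

Across all classes, over 22,021 computed steps in which two molecules become one (none larger than 28 non-hydrogen atoms), the middle one of the corrections is +18.1 kcal/mol; four in five stay between +16.1 kcal/mol and +19.7 kcal/mol; for a step whose class is not counted, that gives: electronic reaction energy plus 18.1 kcal/mol, margin 2.0 kcal/mol. That count is mostly of cycloadditions, though, and a whole class of any kind can lie outside its margin, often at about 15 kcal/mol.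

+18.9 kcal/mol is the median correction of 4,078 counted steps of this one class; four in five of them lie from +17.3 kcal/mol to +19.7 kcal/mol; this step's own correction lies inside that range.

The class's rule gives a further step's reaction energy in free energy as its electronic reaction energy plus 18.9 kcal/mol, give or take 1.6 kcal/mol, that range's farthest reach from its median; such a margin covers the correction alone and says nothing of how accurate either reaction energy is.

On this step the coarser rule gives -19.4 kcal/mol against -18.3 kcal/mol computed: 1.1 kcal/mol apart, inside the coarser rule's margin of 2.0 kcal/mol.

With the class known, -37.5 kcal/mol plus 18.9 kcal/mol comes to -18.6 kcal/mol, which leaves 0.3 kcal/mol to the computed -18.3 kcal/mol, inside the class's margin of 1.6 kcal/mol; here the class's rule comes nearer.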